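Question: in `C=[CH:8][O:7][CH2:4][O:6]C>>[O:7]=[CH2:4].C=[CH:8][O:6]C`, C8-O6 has to be made, C8-O7 and C4-O6 have to be broken, and what barrier does this step carry?

The bonds that change in this step: a carbon-oxygen bond forms, two carbon-oxygen bonds break and a carbon-oxygen single bond becomes a double bond; the members of its class, steps that start from one molecule, drawn from two public data sets and recomputed here, share this pattern. Membership goes by the changing bonds and by which of them share an atom, not by what else the molecule bears; the largest member has 10 non-hydrogen atoms.

The reactant, `C=[CH:8][O:7][CH2:4][O:6]C`, is an open chain. C8 is the inner carbon of a vinyl group: it bears one hydrogen and a double bond to the unlabelled methylene end, and its single bond runs to O7. O7 links C8 to C4 and bears nothing further. C4 is a methylene carbon with two hydrogens, set between the two oxygens O7 and O6. O6 links C4 to a methyl group. In the step, C8-O6 forms as a new bond at the vinyl carbon, C8-O7 and C4-O6 break, and C4-O7 rises to a double bond. At the saddle point the reacting atoms C8, O7, C4 and O6 form a ring of four atoms. Two molecules result. One is formaldehyde, `[O:7]=[CH2:4]`, in which C4 bears its two hydrogens and a double bond to O7. The other is methyl vinyl ether, `C=[CH:8][O:6]C`, in which C8 now bears O6 in place of O7, and O6 joins the vinyl group to the methyl group.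

Both barriers count from the minimum at the reactant end of the path, at B3LYP-D3(BJ)/def2-SVP in the gas phase, with geometries and harmonic frequencies of that level; in this class one molecule passes through the saddle point. At absolute zero the vibrations still hold energy, the zero-point energy; its change up to the saddle point corrects the electronic barrier. With zero-point energy the barrier of this step reads 67.8 kcal/mol, in electronic energy 70.5 kcal/mol: they differ by the correction, -2.7 kcal/mol. 110 steps of the class are counted: their median correction is -2.7 kcal/mol, and four of five run from -3.4 kcal/mol to -1.6 kcal/mol; this step's correction lies inside that range. For a further step of the class: its electronic barrier less 2.7 kcal/mol, margin 1.1 kcal/mol: enough in at least four of five counted steps. On this step the rule predicts 67.8 kcal/mol, the calculation finds 67.8 kcal/mol, 0.0 kcal/mol away, inside the margin.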